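The question: the four-membered ring ketone `CO[C:7]1=[C:2](OC)[C@H:1](c2ccoc2)[C:6]1=O`, with a furan ring on C1, opens at its C6-C1 bond to give an alkene of E or Z geometry; how high is the barrier on each path, and what can be said of the two transition states?

The bond to break is C6-C1. In the same step C6-C7 rises to a double bond, C2-C1 rises to a double bond and C7-C2 drops to a single bond. The methoxy groups stay on C7 and C2, the furan ring stays on C1, and the carbonyl oxygen stays on C6. C6 ends up double-bonded to both C7 and its oxygen, as the central carbon of a ketene, while C1 and C2 end as the alkene that gives each path its name.

The Z-alkene path starts from `CO[C:7]1=[C:2](OC)[C@@H:1](c2ccoc2)[C:6]1=O`, the same connectivity with the opposite drawn configuration at C1. The two drawn reactants are mirror images, and either enantiomer can take either path. Drawn in full, the E-alkene path is `CO[C:7]1=[C:2](OC)[C@H:1](c2ccoc2)[C:6]1=O>>CO[C:7](/[C:2](OC)=[CH:1]\c1ccoc1)=[C:6]=O` and the Z-alkene path is `CO[C:7]1=[C:2](OC)[C@@H:1](c2ccoc2)[C:6]1=O>>CO[C:7](/[C:2](OC)=[CH:1]/c1ccoc1)=[C:6]=O`. The bonds that change are the same on both paths; what differs is the arrangement at the new C2-C1 double bond.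

Three things stay open. How far has C6-C1 come at each transition state? How high is each barrier? And what do the two transition states and the two products show when set side by side?

To measure the progress of the breaking bond, note that bond orders are Wiberg bond orders in the IAO basis, at B3LYP-D3(BJ)/def2-SVP. Now the E-alkene path, taken to its saddle point: C6-C1 stands at 67% of its change in bond order at the E-alkene transition state. In the Z-alkene case, C6-C1 stands at 65% of its change in bond order at the Z-alkene transition state. As for the position of these saddle points along the paths, the transition state is late in both paths.

Now the heights: barriers are counted from the minimum at the reactant end of the path; unless something else is named they are given in electronic energy, in the gas phase, at ωB97M-V/def2-TZVP//B3LYP-D3(BJ)/def2-SVP. Setting the two paths side by side, going from the Z-alkene path to the E-alkene path raises the barrier in electronic energy above the minimum at the reactant end of the path at ωB97M-V/def2-TZVP//B3LYP-D3(BJ)/def2-SVP in the gas phase by 3.2 kcal/mol, from 27.6 kcal/mol to 30.8 kcal/mol. The Z-alkene path is favoured over the E-alkene path, of the paths computed.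

What separates the two saddle points? The breaking bond comes up for comparison: the share of its change in bond order that C6-C1 has made at the Z-alkene transition state, 65%, and that at the E-alkene transition state, 67%, are about the same. Then the two ends of each path, the ring against the ketene: the reaction energy in electronic energy between the minima at the two ends of the path at ωB97M-V/def2-TZVP//B3LYP-D3(BJ)/def2-SVP in the gas phase on the E-alkene path, 18.5 kcal/mol, is higher than that on the Z-alkene path, 16.7 kcal/mol.

Finally, the geometry level has its own barriers: the E-alkene path has a 25.9 kcal/mol barrier in electronic energy above the minimum at the reactant end of the path at B3LYP-D3(BJ)/def2-SVP in the gas phase on the E-alkene path, and the Z-alkene path has a 21.9 kcal/mol barrier in electronic energy above the minimum at the reactant end of the path at B3LYP-D3(BJ)/def2-SVP in the gas phase on the Z-alkene path.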